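Which bonds have to be made and broken in this reaction: `c1coc([CH2:7]/[CH:1]=[CH:8]\[CH:3]=[CH2:6])n1>>c1coc(/[CH:7]=[CH:1]/[CH:8]=[CH:3]\[CH3:6])n1`?

The step drawn here, read from left to right, is a [1,5]-sigmatropic hydrogen shift.

H7-C6 forms and H7-C7 breaks: those are the two bonds to hydrogen that have to change. To see where these atoms stand, read the reactant along its chain. It has an oxazole ring, a five-membered ring with one oxygen and one nitrogen, and the ring carbon between those two atoms carries an open chain of five carbons. C7 is the chain atom bonded to that ring carbon. It is a saturated carbon with two hydrogens, and H7 is one of them. From C7 the chain runs on through C1, C8 and C3 to C6. C1 and C8 are joined by a double bond, drawn cis, with C7 and C3 on the same side of it. C8 and C3 are joined by a single bond, and C3 and C6 by a double bond. C6 is a methylene end with two hydrogens. H7 therefore starts on one end of the five-carbon chain, and C6 is the other end.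

The carbon skeleton stays as drawn, and the double bonds change places along it. C7-C1 rises to a double bond, C1-C8 drops to a single bond, C8-C3 rises to a double bond, and C3-C6 drops to a single bond. No bond of the ring changes.

The product has a methyl group at C6, which now bears the former H7, and C7 now bears one hydrogen. The new C7-C1 double bond is drawn trans, with the ring and C8 on opposite sides, and the new C8-C3 double bond is drawn cis, with C1 and C6 on the same side.

Both barriers count from the reactant at its lowest located minimum, at B3LYP-D3(BJ)/def2-SVP in the gas phase, with geometries and harmonic frequencies of that level; in this class one molecule passes through the saddle point. Vibrations keep half a quantum each even at absolute zero: the zero-point energy; its change on the way to the saddle point goes into the barrier. In electronic energy 30.2 kcal/mol, with zero-point energy 27.4 kcal/mol: this reaction's correction comes to -2.8 kcal/mol. 610 reactions of the class are counted: their median correction is -3.0 kcal/mol, and four of five run from -3.5 kcal/mol to -2.4 kcal/mol. Taking 3.0 kcal/mol off the electronic barrier of each of these reactions gave the one with zero-point energy to within 0.6 kcal/mol in at least four cases in five: the margin to keep. Here: 27.2 kcal/mol with the median correction, 27.4 kcal/mol by the calculation: 0.2 kcal/mol apart, inside the margin.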